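What can be read off the drawings before anything is computed? In `C/[N:3]=[N+:5](/C)[O-:7]` and in `C/[N+:5]([O-:7])=[N:3]/C(F)(F)F`, the oxide oxygen O7 sits on N5, N5 carries a methyl group, and N5 is double-bonded to N3. The partner in both reactions is `[CH2:8]=[CH:2]OC`, with its methoxy group on C2 and a methylene end at C8. The new bonds are N3-C2 and O7-C8, and the ring that closes has five atoms.

The one change lies on N3: the methyl member has a methyl group there, and the trifluoromethyl member has a trifluoromethyl group. N3 is itself an atom that gains a bond, and the group is attached directly to it.

What should a change at this position do to the barrier? The forecaster reasoned that the occupied orbital of the alkene would control the reaction by feeding the empty orbital of the dipole. A methyl group on N3 should leave the dipole a poor partner for this alkene. A trifluoromethyl group on N3 should draw electron density out of the nitrogen-nitrogen pi system and should make N3 more electrophilic. The forecaster concluded that the trifluoromethyl member would have the lower barrier and that a gap of a stated size would separate the two.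

Now the energies: energies are given in electronic energy at ωB97M-V/def2-TZVP//B3LYP-D3(BJ)/def2-SVP in the gas phase, unless something else is named, and a barrier is counted from the separated molecules. The members are compared by their exo transition states, and the endo ones are left out. The blind forecast that the trifluoromethyl member would have the lower barrier holds: the barrier in electronic energy above the separated molecules at ωB97M-V/def2-TZVP//B3LYP-D3(BJ)/def2-SVP in the gas phase for the methyl member, 33.3 kcal/mol, is higher than that for the trifluoromethyl member, 28.5 kcal/mol. On the size of the gap, the blind forecast of 3.0 kcal/mol for the gap by which the trifluoromethyl member would lie below the other, both barriers taken in electronic energy above the separated molecules at ωB97M-V/def2-TZVP//B3LYP-D3(BJ)/def2-SVP in the gas phase, came out 1.8 kcal/mol too small, which counts as a hit. With the group on N3 as the one change, the barrier in electronic energy above the separated molecules at ωB97M-V/def2-TZVP//B3LYP-D3(BJ)/def2-SVP in the gas phase of the trifluoromethyl member lies 4.8 kcal/mol below that of the methyl member.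

An energy gap alone says nothing about the bonds, and the transition states have to be examined. For these, bond orders are Wiberg bond orders in the IAO basis, at B3LYP-D3(BJ)/def2-SVP. The changed group stands on N3. The bond to ask about next is N3-C2. How far has it come? The share of its change in bond order that N3-C2 has made at the transition state of the methyl member, 44%, is larger than that at the transition state of the trifluoromethyl member, 36%.

What of O7-C8, and of the mean of the two forming bonds? The two members are about the same in the mean share of their change in bond order that the two forming bonds have made and the share of its change in bond order that O7-C8 has made, all at the transition state. Within the methyl member, O7-C8 and N3-C2 are about equally far along at the transition state of the methyl member.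

How evenly do the two new bonds change? The synchronicity at the transition state of the methyl member, 0.95, is larger than that at the transition state of the trifluoromethyl member, 0.86. And where along the path does the saddle point stand? The transition state is central in both members.

Where does each reaction end? The reaction energy in electronic energy between the separate, relaxed molecules of the two sides at ωB97M-V/def2-TZVP//B3LYP-D3(BJ)/def2-SVP in the gas phase for the methyl member, -17.5 kcal/mol, is higher than that for the trifluoromethyl member, -26.8 kcal/mol.

One check remains for a sceptic: what do the energies of the optimised structures themselves give? The barrier in electronic energy above the separated molecules at B3LYP-D3(BJ)/def2-SVP in the gas phase for the trifluoromethyl member, 20.4 kcal/mol, is lower than that for the methyl member, 27.6 kcal/mol.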